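The aldehyde `[O:1]=[CH:5]Cc1cccc(F)c1` has a hydrogen and a methylene on its carbonyl carbon C5, and the methylene leads to a benzene ring that bears fluorine. The diene `[CH2:7]=[CH:8]/[CH:9]=[CH:6]/C(F)(F)F` carries a trifluoromethyl group on its end carbon C6. In the diene `C=CC=C` that position holds a hydrogen. Nothing else differs between the two pairs of partners.

What happens to these partners? The trifluoromethyl member is drawn as `FC(F)(F)/[CH:6]=[CH:9]/[CH:8]=[CH2:7].Fc1cccc(C[CH:5]=[O:1])c1>>Fc1cccc(C[C@H:5]2[C@@H:6](C(F)(F)F)[CH:9]=[CH:8][CH2:7][O:1]2)c1`, and the hydrogen member as `[CH2:6]=[CH:9][CH:8]=[CH2:7].Fc1cccc(C[CH:5]=[O:1])c1>>Fc1cccc(C[C@H:5]2[CH2:6][CH:9]=[CH:8][CH2:7][O:1]2)c1`. C6-C5 forms and C7-O1 forms in the same step, C5-O1, C6-C9 and C7-C8 each drop to a single bond, and C9-C8 rises to a double bond. The group that was changed therefore sits directly on an atom that gains a bond.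

What should that group do to the barrier? The forecaster reasoned that the trifluoromethyl group would pull electron density out of the diene and weaken its interaction with the carbonyl. It reasoned that this pull would be felt undiluted at C6, where the diene would do its nucleophilic work. The forecaster expected a further cost from the group's size next to the substituent on C5. The forecaster concluded that the hydrogen member should have the lower barrier and that a clear gap should separate the two.

How high are the barriers? What follows is electronic energy at ωB97M-V/def2-TZVP on geometries from B3LYP-D3(BJ)/def2-SVP in the gas phase, with each barrier counted from the separated molecules, wherever nothing else is named. The blind forecast that the hydrogen member would have the lower barrier does not hold: the barrier in electronic energy above the separated molecules at ωB97M-V/def2-TZVP//B3LYP-D3(BJ)/def2-SVP in the gas phase for the trifluoromethyl member, 22.7 kcal/mol, is lower than that for the hydrogen member, 24.2 kcal/mol. On the size of the gap, the blind forecast of 3.0 kcal/mol for the gap by which the hydrogen member would lie below the other, both barriers taken in electronic energy above the separated molecules at ωB97M-V/def2-TZVP//B3LYP-D3(BJ)/def2-SVP in the gas phase, came out 4.5 kcal/mol too large. Set side by side, the barrier in electronic energy above the separated molecules at ωB97M-V/def2-TZVP//B3LYP-D3(BJ)/def2-SVP in the gas phase of the trifluoromethyl member lies 1.5 kcal/mol below that of the hydrogen member.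

What do the two transition states look like? In both, the reacting atoms form a ring of six atoms, and both are endo. The group stands on C6. The bond to ask about is C6-C5, and then C7-O1. Bond orders are Wiberg bond orders in the IAO basis, at B3LYP-D3(BJ)/def2-SVP. For these two forming bonds, the two members are about the same in the mean share of their change in bond order that the two forming bonds have made, the share of its change in bond order that C6-C5 has made and the share of its change in bond order that C7-O1 has made, all at the transition state.

How evenly do the two bonds change? The synchronicity at the transition state of the hydrogen member, 0.83, is smaller than that at the transition state of the trifluoromethyl member, 0.91. Along the path, the transition state is central in both members.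

Where does the step end? For the two rings once closed, the reaction energy in electronic energy between the separate, relaxed molecules of the two sides at ωB97M-V/def2-TZVP//B3LYP-D3(BJ)/def2-SVP in the gas phase for the trifluoromethyl member, -26.7 kcal/mol, is higher than that for the hydrogen member, -28.5 kcal/mol.

One comparison of the barriers remains: the barrier in electronic energy above the separated molecules at B3LYP-D3(BJ)/def2-SVP in the gas phase for the hydrogen member, 17.5 kcal/mol, is higher than that for the trifluoromethyl member, 15.0 kcal/mol.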